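`CC(C)[C:5]1=[C:2](Cl)[C:1](=[O:6])[C:3](=[O:9])[O:4]1`

Exam question: what does exchanging the isopropyl group on C5 for an isopropoxy group do to the barrier for loss of carbon monoxide from this ring dione, and to its transition state?

The two reactants are `CC(C)[C:5]1=[C:2](Cl)[C:1](=[O:6])[C:3](=[O:9])[O:4]1` and `CC(C)O[C:5]1=[C:2](Cl)[C:1](=[O:6])[C:3](=[O:9])[O:4]1`. Each holds a five-membered ring of O4, C3, C1, C2 and C5. C3 and C1 each carry a carbonyl oxygen, O9 and O6, and C2 carries chlorine. C5 carries the varied group, bonded through carbon in the isopropyl member and through oxygen in the isopropoxy member. The isopropyl member runs as `CC(C)[C:5]1=[C:2](Cl)[C:1](=[O:6])[C:3](=[O:9])[O:4]1>>CC(C)[C:5]([C:2](Cl)=[C:1]=[O:6])=[O:4].[C-:3]#[O+:9]`, and the isopropoxy member differs only in that group. O4-C3 and C3-C1 break, and C3 leaves with O9 as carbon monoxide. O4-C5 rises to a double bond, C3-O9 rises to a triple bond, C2-C5 drops to a single bond and C1-C2 rises to a double bond, with C1 ending as a ketene carbon. The varied group therefore sits on C5, which keeps its neighbours, directly next to the reacting atoms O4 and C2.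

The forecaster reasoned that the oxygen of the isopropoxy group would push a lone pair into the ring double bond. The forecaster argued that this ring would have extra delocalisation energy that the isopropyl member could not have. The forecaster reasoned that this stabilisation would be given up before the ester carbonyl could repay it at the transition state. The forecaster expected the isopropyl member to have the lower barrier and the isopropoxy member to lie above it by a set gap.

What follows is electronic energy at ωB97M-V/def2-TZVP on geometries from B3LYP-D3(BJ)/def2-SVP in the gas phase wherever nothing else is named, with each barrier counted from the reactant at its lowest located minimum. As to the order of the two barriers, the blind forecast that the isopropyl member would have the lower barrier does not hold: the barrier in electronic energy above the reactant at its lowest located minimum at ωB97M-V/def2-TZVP//B3LYP-D3(BJ)/def2-SVP in the gas phase for the isopropoxy member, 19.4 kcal/mol, is lower than that for the isopropyl member, 31.0 kcal/mol. The blind forecast of 3.0 kcal/mol for the gap by which the isopropyl member would lie below the other, both barriers taken in electronic energy above the reactant at its lowest located minimum at ωB97M-V/def2-TZVP//B3LYP-D3(BJ)/def2-SVP in the gas phase, came out 14.6 kcal/mol too large. In the calculation, the barrier in electronic energy above the reactant at its lowest located minimum at ωB97M-V/def2-TZVP//B3LYP-D3(BJ)/def2-SVP in the gas phase of the isopropoxy member lies 11.6 kcal/mol below that of the isopropyl member.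

Next come the two transition states, taken bond by bond. O4 is the ring atom bonded to C5, and the bond to ask about at that atom is O4-C3. The bond orders are of Wiberg's kind, in the IAO basis, at B3LYP-D3(BJ)/def2-SVP. The optimised structures have 2.16 Å for O4-C3 and 2.16 Å for C3-C1 at the transition state of the isopropyl member, beside 2.14 Å for O4-C3 and 2.05 Å for C3-C1 at the transition state of the isopropoxy member. For the breaking bond at O4, the two members are about the same in the O4-C3 distance and the share of its change in bond order that O4-C3 has made, all at the transition state.

The other breaking bond is C3-C1, on the far side of C3 from O4. C3-C1 at the transition state of the isopropyl member, 2.16 Å, is longer than that bond at the transition state of the isopropoxy member, 2.05 Å. In bond order, the share of its change in bond order that C3-C1 has made at the transition state of the isopropyl member, 66%, is larger than that at the transition state of the isopropoxy member, 57%. At the transition state of the isopropoxy member, O4-C3 is further along than C3-C1. Placed on the path as a whole, the transition state is late in both members. At the end of the step, the reaction energy in electronic energy between the separate, relaxed molecules of the two sides at ωB97M-V/def2-TZVP//B3LYP-D3(BJ)/def2-SVP in the gas phase for the isopropoxy member, 6.1 kcal/mol, is lower than that for the isopropyl member, 19.0 kcal/mol.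

Which way does the C3-C1 distance at the transition state go with the barrier in this pair?

In this pair the lower barrier in electronic energy above the reactant at its lowest located minimum at ωB97M-V/def2-TZVP//B3LYP-D3(BJ)/def2-SVP in the gas phase goes with the shorter C3-C1 distance at the transition state.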